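`[F:9][C:8][F:7].CC(C)(c1c(F)c(F)c(F)c(F)c1F)[C:4]#[CH:2]>>CC(C)(c1c(F)c(F)c(F)c(F)c1F)[C:4]1=[CH:2][C@:8]1([F:9])[F:7]`

`[F:9][C:8][F:7].COc1ccccc1C(C)(C)[C:4]#[CH:2]>>COc1ccccc1C(C)(C)[C:4]1=[CH:2][C@:8]1([F:9])[F:7]`

As drawn, from left to right, either reaction is an addition of a singlet carbene to an alkyne (a cyclopropene forms).

Both reactions use the same carbene and the same alkyne end. The carbene is difluorocarbene: one carbon, C8, carrying two fluorines, F7 and F9. The alkyne is a terminal one, with C2 as its end carbon, which bears a hydrogen, and C4 as its inner carbon. C4 is bonded to a quaternary carbon, which also carries two methyl groups and an aryl ring.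

In both reactions the carbene carbon adds across the triple bond. C8-C2 forms and C8-C4 forms, and no bond breaks as drawn. C2-C4 is drawn as a triple bond in the alkyne and as a double bond in the product, and F7 and F9 stay on C8.

The one thing that changes is the aryl ring. In the pentafluorophenyl member, all five open ring positions carry fluorine. In the 2-methoxyphenyl member, the ring carries one methoxy group, on the ring carbon next to the one bonded to the quaternary carbon, and the other open positions carry hydrogen. In both members the ring sits on the atom next to C4, two bonds from that reacting carbon, and on no reacting atom itself.

Each product is a cyclopropene, a three-membered ring with one double bond. Its saturated ring carbon bears the two fluorines, and the quaternary carbon and its aryl ring hang from the other end of the double bond.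

For either member a barrier is the height above the separated molecules; every barrier below is an electronic energy in the gas phase; gaps of 1.0 kcal/mol or less are left uncalled; the energies at both levels rest on the geometries optimised at B3LYP-D3(BJ)/def2-SVP.

The pentafluorophenyl member's barrier stands at 8.1 kcal/mol and the 2-methoxyphenyl member's at 9.6 kcal/mol at B3LYP/def2-SVP; the pentafluorophenyl member's is the lower by 1.5 kcal/mol.

For the pentafluorophenyl member the barrier at B3LYP-D3(BJ)/def2-SVP is 3.1 kcal/mol, for the 2-methoxyphenyl member it is 4.0 kcal/mol, a gap of 0.9 kcal/mol: too close to call.

Set against B3LYP/def2-SVP, B3LYP-D3(BJ)/def2-SVP moves the pentafluorophenyl member's barrier by -5.0 kcal/mol and the 2-methoxyphenyl member's by -5.6 kcal/mol; with its sign, as the 2-methoxyphenyl member's barrier less the pentafluorophenyl member's, the gap reads +1.5 kcal/mol and then +0.9 kcal/mol: a move of 0.6 kcal/mol.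

For the 44 pairs counted in this class, which 32 reactions make up, a barrier's move has a median size of 4.4 kcal/mol, a gap's move one of 0.5 kcal/mol, and eight of ten gaps move by no more than 0.8 kcal/mol; the order that is called at B3LYP/def2-SVP, in 12 pairs, stands at B3LYP-D3(BJ)/def2-SVP in 10, is turned round in none and is too close to call in 2; this pair is among those counted.

Should a further pair of this class come up, the gap at B3LYP-D3(BJ)/def2-SVP is usually found within 0.8 kcal/mol of the gap at B3LYP/def2-SVP; a barrier by itself moves by 4.4 kcal/mol in the median, at least twice as far as a gap (0.5 kcal/mol); these numbers leave aside how near either level comes to the truth.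

With 0.6 kcal/mol, the move of this pair's gap lies within the allowance of 0.8 kcal/mol; the order of the two is called at B3LYP/def2-SVP and too close to call at B3LYP-D3(BJ)/def2-SVP.

How often such an estimate holds was counted on some computed cases of the class; for further cases it may hold less often.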